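The forecaster reasoned from the drawn structures and from the bonds that change, and it reasoned with no computed number in view. The reaction as drawn is `COC(=O)[C:5]#[N+:7][N-:9]C.C[C:2]#[C:6]c1ccoc1>>COC(=O)[c:5]1[n:7][n:9](C)[c:2](C)[c:6]1-c1ccoc1`. The step drawn here, read from left to right, is a 1,3-dipolar cycloaddition of a nitrile imine to an alkyne. Partner A is `C[N-:9][N+:7]#[C:5]C(=O)OC`, which bears C5, N7 and N9, and partner B is `C[C:2]#[C:6]c1ccoc1`, which bears C2 and C6. In partner A, C5 carries the ester group and stands in a triple bond to N7, and N9 carries a methyl group. In partner B, C2 carries a methyl group, C6 carries the furyl ring, and a triple bond joins the two carbons. Two bonds form, C5-C6 and N9-C2. The product as drawn holds a five-membered ring.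

The forecaster reasoned that the ester group would make C5 the more reactive end of partner A. It reasoned, probably mistakenly, that the furyl ring would give C6 the larger orbital coefficient in partner B; a conjugated ring usually puts the larger coefficient on the far alkyne carbon, here C2. The forecaster expected C5 and C6 to pair up first, and it expected N9-C2 to stay the longer contact. The two methyl groups at that end were thought to add to the lag. The forecaster reasoned that the furyl ring on an internal alkyne would add some cost to the barrier, and it reasoned that the electronic pairing of ester and furyl would keep the barrier down. The forecaster concluded that the bonds would still be long at the transition state, and that the partners would have distorted only a little, so the transition state should lie early on the path.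

At the transition state the reacting atoms form a ring of five atoms, with a single imaginary frequency of 347i cm-1. Along the path the bonds change in one stage. The optimised structure has C5-C6 measuring 2.29 Å at the transition state. The forecast of 2.25 Å for C5-C6 is 0.04 Å shorter than the calculated value and counts as a hit. The second new bond comes out with N9-C2 measuring 2.44 Å. The forecast of 2.45 Å for N9-C2 is 0.01 Å longer than the calculated value and counts as a hit. In the finished ring the calculation has C5-C6 measuring 1.44 Å at the product end of the path and N9-C2 measuring 1.37 Å.

Bond orders and charges come next, and the charges are IAO charges and the bond orders are of Wiberg's kind, in the IAO basis, at B3LYP-D3(BJ)/def2-SVP. The forming bonds stand as follows: the bond order of C5-C6 at the transition state, 0.23, and that of N9-C2, 0.18, are about the same. C5-C6 has made 18% of its change in bond order at the transition state, and N9-C2 has made 15% of its change in bond order. On average the two forming bonds stand at 17% of their change in bond order, and the structure has a synchronicity of 0.89 at the transition state. The bonds already present in the partners show an N7-N9 bond order of 1.50 at the transition state, a C5-N7 bond order of 2.01 and a C6-C2 bond order of 2.49. The blind forecast that the transition state would be early holds: this is an early transition state. The carbon end of partner A has -0.10 e on C5 at the reactant end of the path and -0.01 e on C5 at the transition state. The methyl-bearing carbon of partner B has -0.05 e on C2 at the reactant end of the path and -0.01 e on C2 at the transition state.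

The frontier orbitals of the separate partners supply one comparison: the gap from the HOMO of partner B to the LUMO of partner A at B3LYP-D3(BJ)/def2-SVP, 4.8 eV, is smaller than the gap from the HOMO of partner A to the LUMO of partner B at B3LYP-D3(BJ)/def2-SVP, 6.3 eV. For the energies, unless the sentence names something else, read every energy as electronic energy at ωB97M-V/def2-TZVP on geometries from B3LYP-D3(BJ)/def2-SVP in the gas phase and every barrier as measured from the complex of the two partners. The step as a whole carries a -102.1 kcal/mol reaction energy in electronic energy between the minima at the two ends of the path at ωB97M-V/def2-TZVP//B3LYP-D3(BJ)/def2-SVP in the gas phase. The cost of reshaping the partners comes next, and the electronic distortion energy of partner A at B3LYP-D3(BJ)/def2-SVP in the gas phase, 12.4 kcal/mol, is larger than that of partner B, 8.1 kcal/mol. The 12.4 kcal/mol of electronic energy to distort partner A, the 8.1 kcal/mol of electronic energy to distort partner B and the electronic interaction energy of -14.3 kcal/mol between them add up to the barrier of 6.2 kcal/mol in electronic energy above the separated molecules at B3LYP-D3(BJ)/def2-SVP in the gas phase. The calculation gives the step a barrier of 19.4 kcal/mol in electronic energy above the complex of the two partners at ωB97M-V/def2-TZVP//B3LYP-D3(BJ)/def2-SVP in the gas phase. The blind forecast of 13.0 kcal/mol for the barrier in electronic energy above the complex of the two partners at ωB97M-V/def2-TZVP//B3LYP-D3(BJ)/def2-SVP in the gas phase lies 6.4 kcal/mol under the calculated value.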